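Let us stand at the board and read what is drawn: `C/[N:3]=[N+:1](\C)[N-:6]C(=O)C(F)(F)F.C[C:8]#[CH:2]>>C[N:3]1[N:1](C)[N:6](C(=O)C(F)(F)F)[CH:2]=[C:8]1C`. N3 carries a methyl group. N1 carries a methyl group and the formal positive charge. N6 carries the formal negative charge and a trifluoroacetyl group. On the alkyne, C8 bears a methyl group and C2 bears a hydrogen.

The step drawn here, read from left to right, is a 1,3-dipolar cycloaddition of an azimine to an alkyne.

N3-C8 and N6-C2 are the new bonds. N3-N1 drops to a single bond, and C8-C2 is a double bond in the product as drawn. The product holds a five-membered ring.

What should we expect from these structures alone? The forecaster reasoned that two new bonds bought with one alkyne pi bond and the pi system of the dipole should make the step strongly downhill. It thought that three adjacent nitrogen lone pairs in a small ring should temper that gain. The trifluoroacetyl group on N6 should also give up some amide-like delocalization. The forecaster expected a reaction energy short of the typical value for a simple dipole with an alkyne.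

And the climb? The forecaster judged the azimine an electron-rich and poorly stabilized dipole with a moderate frontier orbital gap to an unactivated alkyne. The trifluoroacetyl group should slightly lower the nucleophilicity of N6. The methyl groups on N3 and N1 should hinder the ring closure a little. Propyne was thought to be a modest partner, and that should leave the barrier mid-range.

Now we turn to the calculation. Barriers are counted from the separated molecules; unless something else is named they are given in electronic energy, in the gas phase, at ωB97M-V/def2-TZVP//B3LYP-D3(BJ)/def2-SVP. For the step as drawn, we start from a barrier in electronic energy above the separated molecules at ωB97M-V/def2-TZVP//B3LYP-D3(BJ)/def2-SVP in the gas phase that comes to 14.6 kcal/mol. The blind forecast of 17.0 kcal/mol for the barrier in electronic energy above the separated molecules at ωB97M-V/def2-TZVP//B3LYP-D3(BJ)/def2-SVP in the gas phase was 2.4 kcal/mol too high.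

Let us go through the kinds of energy in turn. The zero-point correction brings us to a barrier in electronic energy with zero-point energy above the separated molecules at ωB97M-V/def2-TZVP//B3LYP-D3(BJ)/def2-SVP in the gas phase that comes to 16.2 kcal/mol. Enthalpy comes next, with a barrier in enthalpy above the separated molecules at ωB97M-V/def2-TZVP//B3LYP-D3(BJ)/def2-SVP in the gas phase that comes to 15.3 kcal/mol.

The free energy of activation is the free energy of the saddle point minus that of the starting molecules, the quantity that enters a rate constant. The harmonic treatment gives us a barrier in free energy (harmonic, 1 atm) above the separated molecules at ωB97M-V/def2-TZVP//B3LYP-D3(BJ)/def2-SVP in the gas phase that comes to 29.4 kcal/mol. Going from electronic energy to free energy (harmonic, 1 atm) at B3LYP-D3(BJ)/def2-SVP in the gas phase raises the barrier, counted from the separated molecules, by 14.8 kcal/mol. The treatment of the low modes brings us to a barrier in free energy (low modes after Grimme, 1 atm) above the separated molecules at ωB97M-V/def2-TZVP//B3LYP-D3(BJ)/def2-SVP in the gas phase that comes to 29.0 kcal/mol. The standard state is our remaining choice, and the harmonic treatment there gives a barrier in free energy (harmonic, 1 M) above the separated molecules at ωB97M-V/def2-TZVP//B3LYP-D3(BJ)/def2-SVP in the gas phase that comes to 27.6 kcal/mol. The low-mode treatment at that standard state gives a barrier in free energy (low modes after Grimme, 1 M) above the separated molecules at ωB97M-V/def2-TZVP//B3LYP-D3(BJ)/def2-SVP in the gas phase that comes to 27.1 kcal/mol.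

Where does the step lead? We find a -47.2 kcal/mol reaction energy in electronic energy between the minima at the two ends of the path at B3LYP-D3(BJ)/def2-SVP in the gas phase. We also have a -46.1 kcal/mol reaction energy in electronic energy between the minima at the two ends of the path at ωB97M-V/def2-TZVP//B3LYP-D3(BJ)/def2-SVP in the gas phase. The calculation adds a -59.7 kcal/mol reaction energy in electronic energy between the separate, relaxed molecules of the two sides at ωB97M-V/def2-TZVP//B3LYP-D3(BJ)/def2-SVP in the gas phase. The blind forecast of -45.0 kcal/mol for the reaction energy in electronic energy between the separate, relaxed molecules of the two sides at ωB97M-V/def2-TZVP//B3LYP-D3(BJ)/def2-SVP in the gas phase was 14.7 kcal/mol too high.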